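`CC(C)(C)[C:6]#[N+:5][N-:8][C:4](C)=[CH2:2]`

Two carbons have to meet in this molecule. One is C6, which carries a tert-butyl group and is joined by a triple bond to N5, the atom with the formal positive charge. The other is C2, the methylene end of a carbon-carbon double bond. Its partner in that double bond, C4, carries a methyl group and is bonded to N8, the atom with the formal negative charge. The chain from C6 to C2 runs through N5, N8 and C4. The reaction as drawn is `CC(C)(C)[C:6]#[N+:5][N-:8][C:4](C)=[CH2:2]>>CC(C)(C)[C:6]1=[N:5][N:8]=[C:4](C)[CH2:2]1`.

As drawn, from left to right, this step is a 1,5-electrocyclisation of an N-vinyl nitrile imine.

What changes in the drawing? C6-C2 forms, and it is the one new bond, closing a ring of five atoms: C6, N5, N8, C4 and C2. C4-C2 drops to a single bond, and N8-C4 rises to a double bond. C6-N5 is drawn triple on the left and double on the right. The product carries neither formal charge.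

How high is the saddle point of this ring closure, and what is the energy of the whole step? The saddle point and the minima on both sides were optimised at B3LYP-D3(BJ)/def2-SVP, and every other level here is a single point on those structures. Unless the sentence names something else, read every energy as electronic energy at B3LYP-D3(BJ)/def2-SVP in the gas phase and every barrier as measured from the reactant at its lowest located minimum. For the saddle point, the calculation finds a barrier that comes to 17.0 kcal/mol above the reactant at its lowest located minimum, in electronic energy at B3LYP-D3(BJ)/def2-SVP in the gas phase. Between the two ends of the path lies a reaction energy of -39.5 kcal/mol between the reactant and the product, each at its lowest located minimum, in electronic energy at B3LYP-D3(BJ)/def2-SVP in the gas phase.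

How far does each number differ when the basis set alone is changed? That single point yields a barrier that comes to 16.1 kcal/mol above the reactant at its lowest located minimum, in electronic energy at B3LYP-D3(BJ)/def2-TZVP//B3LYP-D3(BJ)/def2-SVP in the gas phase. For the two ends it yields a reaction energy of -39.4 kcal/mol between the reactant and the product, each at its lowest located minimum, in electronic energy at B3LYP-D3(BJ)/def2-TZVP//B3LYP-D3(BJ)/def2-SVP in the gas phase. Going from B3LYP-D3(BJ)/def2-SVP to B3LYP-D3(BJ)/def2-TZVP//B3LYP-D3(BJ)/def2-SVP, in electronic energy in the gas phase, moves the barrier, counted from the reactant at its lowest located minimum, by 0.9 kcal/mol: the two values count as about the same.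

What of a level that differs from the geometry's own level in its basis set and in its dispersion term? Here the saddle point stands at a barrier that comes to 16.5 kcal/mol above the reactant at its lowest located minimum, in electronic energy at B3LYP/6-31G(d)//B3LYP-D3(BJ)/def2-SVP in the gas phase. The two ends are separated by a reaction energy of -41.8 kcal/mol between the reactant and the product, each at its lowest located minimum, in electronic energy at B3LYP/6-31G(d)//B3LYP-D3(BJ)/def2-SVP in the gas phase. Going from B3LYP-D3(BJ)/def2-SVP to B3LYP/6-31G(d)//B3LYP-D3(BJ)/def2-SVP, in electronic energy in the gas phase, moves the barrier, counted from the reactant at its lowest located minimum, by 0.5 kcal/mol: the two values count as about the same.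

Now for another functional, with the basis set held. The saddle point now comes out with a barrier that comes to 16.7 kcal/mol above the reactant at its lowest located minimum, in electronic energy at PBE0-D3(BJ)/def2-SVP//B3LYP-D3(BJ)/def2-SVP in the gas phase. Beside it stands a reaction energy of -44.7 kcal/mol between the reactant and the product, each at its lowest located minimum, in electronic energy at PBE0-D3(BJ)/def2-SVP//B3LYP-D3(BJ)/def2-SVP in the gas phase. Going from B3LYP-D3(BJ)/def2-SVP to PBE0-D3(BJ)/def2-SVP//B3LYP-D3(BJ)/def2-SVP, in electronic energy in the gas phase, moves the barrier, counted from the reactant at its lowest located minimum, by 0.3 kcal/mol: the two values count as about the same.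

The final single point changes both functional and basis set. It places the saddle point at a barrier that comes to 16.4 kcal/mol above the reactant at its lowest located minimum, in electronic energy at M06-2X/6-311+G(d,p)//B3LYP-D3(BJ)/def2-SVP in the gas phase. For the step as a whole it gives a reaction energy of -46.6 kcal/mol between the reactant and the product, each at its lowest located minimum, in electronic energy at M06-2X/6-311+G(d,p)//B3LYP-D3(BJ)/def2-SVP in the gas phase. Going from B3LYP-D3(BJ)/def2-SVP to M06-2X/6-311+G(d,p)//B3LYP-D3(BJ)/def2-SVP, in electronic energy in the gas phase, moves the barrier, counted from the reactant at its lowest located minimum, by 0.6 kcal/mol: the two values count as about the same.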